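In `N[CH:3](C/[N:1]=[CH:7]/O)[NH2:2]>>N[CH:3]1C[N:1]1[CH:7](O)[NH2:2]` two bonds have to be made, N2-C7 and C3-N1, and one has to be broken, C3-N2. A class means here the same pattern of bonds that form, break or change their order, between the same elements; its members are steps of two public data sets, computed anew. The reactant `N[CH:3]([NH2:2])C/[N:1]=[CH:7]/O` is an open chain with no formal charge. Four atoms react: two nitrogens, N1 and N2, and two carbons, C3 and C7. C3 carries one hydrogen and two amino groups: the nitrogen of one is N2, and the other is unlabelled and stays on C3 throughout. A methylene group joins C3 to N1. N1 bears no hydrogen and is doubly bonded to C7, which carries a hydroxyl group and one hydrogen. The reacting part of the chain runs from N2 through C3 and the methylene carbon to N1 and on to C7. Four changes belong to this one step. C3-N2 breaks, so that the amino group of N2 is lost from C3. N2-C7 forms, so that the same nitrogen is bound to C7. C7-N1 drops to a single bond. C3-N1 forms and joins two atoms that the methylene carbon already links. At the saddle point the reacting atoms form a ring of four atoms. Every hydrogen stays on the atom that bears it in the reactant, and the hydroxyl group stays on C7. The product `[NH2:2][CH:7](O)[N:1]1C[CH:3]1N` has a new three-membered ring made of C3, the methylene carbon and N1. C3 now bears the unlabelled amino group and one hydrogen, N1 bears C7 outside the ring, and C7 bears the amino group of N2, the hydroxyl group and one hydrogen. On geometries from B3LYP-D3(BJ)/def2-SVP throughout: electronic energies in the gas phase, with barriers from the minimum at the reactant end of the path. At M06-2X/def2-TZVP this step's barrier is 62.2 kcal/mol, at ωB97M-V/def2-TZVP 61.0 kcal/mol: a move by -1.2 kcal/mol. That move has a median of -0.8 kcal/mol in its class (101 steps computed alike) and runs from -1.9 kcal/mol to +0.4 kcal/mol in eight of ten: this step lies inside that span. For a next step of this class computed alike: add the class's median to the barrier at M06-2X/def2-TZVP and allow for 1.2 kcal/mol: in eight of ten or more of these steps the sum lay that near the barrier at ωB97M-V/def2-TZVP. For this step too the sum came within the allowance: 61.4 kcal/mol, 0.4 kcal/mol from its barrier at ωB97M-V/def2-TZVP; taken as it is, the barrier at M06-2X/def2-TZVP misses that at ωB97M-V/def2-TZVP by 1.2 kcal/mol; this step is one of the 101 steps counted.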